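`c1(ccccc1)C([NH:9][CH:6]CC(=O)c1ccc(cc1)Cl)=O.C(#N)[CH:5]=[CH2:7]`

How high is the barrier in this step, and how long is the C6-C7 bond at its transition state: `c1(ccccc1)C([NH:9][CH:6]CC(=O)c1ccc(cc1)Cl)=O.C(#N)[CH:5]=[CH2:7]>>c1(Cl)ccc(cc1)C(=O)C[C@@H:6]([NH:9]C(c1ccccc1)=O)[CH2:7][CH:5]C#N`?

The forecaster thought that the radical at C6 would attack the terminal carbon C7 of the acrylonitrile. As drawn, the step is an attack of a carbon radical on an alkene with an acceptor group. Look at the drawing with that in mind. C6 of the substrate is bonded to N9. In the product the new bond C6-C7 forms and C7-C5 becomes a single bond, and C5 carries the unpaired electron next to the cyano group.

Let us take the forecast slowly. The forecaster reasoned that the lone pair on N9 would feed the singly occupied orbital and make the radical nucleophilic. The benzoyl group on nitrogen should weaken that donation somewhat. The cyano group was thought to make the alkene electron-poor, and the forecaster judged the polar match good. Charge should flow from the radical to the alkene at the saddle point, and that flow should lower the barrier.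

For the length, the forecaster argued that a sigma bond replacing a pi bond should make the step strongly exothermic. That should mean an early transition state with a long forming bond. The forecaster reasoned that the polar match and the stabilised starting radical would roughly offset each other, so the forecaster judged that the length should lie near the middle of the range it had in mind.

For the barrier, the forecaster assumed that dispersion and dipolar contacts would hold the acrylonitrile beside the radical. Part of that binding should be lost at the ordered transition state, and that loss should add to the barrier.

Now to the calculation. The source of geometries and energies is OrbMol v2, which is a neural network potential. Barriers start from the complex of both partners, in gas-phase electronic energy.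

Take the forming bond. The transition state shows C6-C7 at 2.27 Å at the transition state; the forecast of 2.30 Å for C6-C7 was 0.03 Å too long. The same bond comes to a C6-C7 distance of 1.55 Å in the path's last minimum.

Two neighbouring bonds complete the geometry. For the alkene bond, the three structures give C7-C5 of length 1.33 Å at the path's start, a C7-C5 distance of 1.36 Å at the saddle and a C7-C5 distance of 1.49 Å at the path's product end. The bond from C6 to the amide nitrogen shows C6-N9 at 1.36 Å at the start of the path, a C6-N9 distance of 1.37 Å in the transition structure and a C6-N9 distance of 1.44 Å at the product end of the path.

That leaves the energies. The step has a reaction energy that comes to -18.6 kcal/mol from one end of the path to the other. The climb to the transition state is a 7.5 kcal/mol barrier. The blind forecast of 7.5 kcal/mol for the barrier proved right to the printed digit. The start is one located arrangement of the partners, in one conformer, which need not be the lowest. The potential mimics ωB97M-V with def2-TZVPD. A hydrogen bond that is not drawn joins a hydrogen on nitrogen of the substrate to a carbonyl oxygen of the substrate at the saddle point.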